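The forecaster could see the structures of the two molecules, the bonds that change, the level and the medium; every number of the calculation was hidden from it. Partner A is `C[NH:6][NH:7][NH2:5]`, which bears H5, N5, N6 and N7, and partner B is `C/[CH:4]=[CH:9]\C`, which bears C4 and C9. In partner A the chain runs from N6, which bears the methyl group, through N7 to N5, and H5 sits on N5. In partner B, C4 and C9 are the two carbons of the double bond, and each bears one methyl group. Two bonds form, H5-C9 and N6-C4, and two break, N5-H5 and N7-N6. N7-N5 rises to a double bond, and C9-C4 drops to a single bond. The six atoms C4, C9, H5, N5, N7 and N6 close a ring at the transition state.

The forecaster reasoned that the N7-N6 bond was weak and that the products would be considerably more stable than the reactant pair. The forecaster concluded that the step should be strongly exothermic and that the transition state should be central. The forecaster expected the transferred hydrogen to stand about midway between N5 and C9. The forecaster reasoned that a bond between two heavy atoms such as N6-C4 would be made at longer range and would still be mostly unformed at the transition state. The forecaster judged that the methyl groups on C4 and C9 and the migration of a heavy atom would both add to the barrier of this six-membered transfer.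

The geometry of the ring comes first. For the bond that takes up the hydrogen, the calculation has H5-C9 measuring 1.10 Å at the product end of the path and H5-C9 measuring 1.74 Å at the transition state. The forecast of 1.45 Å for H5-C9 is 0.29 Å shorter than the calculated value. The optimised structures of the carbon-nitrogen bond have N6-C4 measuring 1.47 Å at the product end of the path and N6-C4 measuring 1.60 Å at the transition state. The forecast of 2.05 Å for N6-C4 is 0.45 Å longer than the calculated value. On the breaking side, the bond to hydrogen shows N5-H5 measuring 1.03 Å at the reactant end of the path and N5-H5 measuring 1.12 Å at the transition state. The chain itself shows N7-N6 measuring 1.41 Å at the reactant end of the path and N7-N6 measuring 1.69 Å at the transition state.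

How far each bond has come is a question of electron count between the atoms, and by bond order is meant the Wiberg bond order in the IAO basis, by charge the IAO charge, at B3LYP-D3(BJ)/def2-SVP. The bond order of N6-C4 at the transition state, 0.79, is larger than that of H5-C9, 0.24. The bond order of N5-H5 at the transition state, 0.67, and that of N7-N6, 0.71, are about the same. The two remaining bonds of the ring carry a bond order of 1.25 for N7-N5 at the transition state and a bond order of 1.12 for C9-C4. Measured against the ends of the path, N6-C4 has covered 80% of the way to its product bond order, while H5-C9 has covered 26% of the way to its product bond order. On the breaking side, N5-H5 has covered 27% of the way to its product bond order, and N7-N6 has covered 31% of the way to its product bond order. Over the whole ring, the four forming and breaking bonds have made 41% of their change in bond order on average, with a synchronicity of 0.69 at the transition state. The blind forecast that the transition state would be central holds: the transition state is central.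

The path runs in one stage. Within that stage, along the path N5-H5 lags behind N6-C4, and along the path N5-H5 and N7-N6 change together. The chain atom N6 carries a charge of -0.32 e on N6 at the reactant end of the path and a charge of -0.11 e on N6 at the transition state. The alkene carbon C9 carries a charge of -0.14 e on C9 at the reactant end of the path and a charge of -0.50 e on C9 at the transition state.

The energy of the step comes next. The level is M06-2X/def2-TZVP//B3LYP-D3(BJ)/def2-SVP in the gas phase and the energies are given in electronic energy, unless something else is named; a barrier is counted from the complex of the two partners. The gap from the HOMO of partner B to the LUMO of partner A at B3LYP-D3(BJ)/def2-SVP, 7.8 eV, is larger than the gap from the HOMO of partner A to the LUMO of partner B at B3LYP-D3(BJ)/def2-SVP, 6.8 eV. Between the two ends of the path lies a reaction energy in electronic energy between the minima at the two ends of the path at M06-2X/def2-TZVP//B3LYP-D3(BJ)/def2-SVP in the gas phase that comes to -18.5 kcal/mol. The cost of bending the two partners into their shapes at the saddle point is a separate matter: the electronic distortion energy of partner A at B3LYP-D3(BJ)/def2-SVP in the gas phase, 18.5 kcal/mol, is smaller than that of partner B, 40.4 kcal/mol. The 18.5 kcal/mol of electronic energy to distort partner A, the 40.4 kcal/mol of electronic energy to distort partner B and the electronic interaction energy of -11.3 kcal/mol between them add up to the barrier of 47.6 kcal/mol in electronic energy above the separated molecules at B3LYP-D3(BJ)/def2-SVP in the gas phase. The climb itself comes out as a barrier of 57.8 kcal/mol in electronic energy above the complex of the two partners at M06-2X/def2-TZVP//B3LYP-D3(BJ)/def2-SVP in the gas phase. The blind forecast of 34.0 kcal/mol for the barrier in electronic energy above the complex of the two partners at M06-2X/def2-TZVP//B3LYP-D3(BJ)/def2-SVP in the gas phase lies 23.8 kcal/mol under the calculated value.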